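`COCc1cccc[n:9]1.C[CH2:8][Cl:5]`

How does the step below run along its path, and how high is its barrier?

N9 is the ring nitrogen of `COCc1cccc[n:9]1`. The ring carbon next to N9 carries a methoxymethyl group, and the oxygen of that group is one atom removed from the ring. C8 is the methylene carbon of `C[CH2:8][Cl:5]`, and it carries a methyl group and Cl5. The whole reaction is `COCc1cccc[n:9]1.C[CH2:8][Cl:5]>>COCc1cccc[n+:9]1[CH2:8]C.[Cl-:5]`. N9-C8 forms and C8-Cl5 breaks. On the right of the arrow the ring nitrogen bears a positive formal charge, and Cl5 stands alone as chloride. The step drawn here, read from left to right, is a Menshutkin-type alkylation of an azine at nitrogen by an alkyl halide.

The forecaster pictured N9 attacking C8 from the side opposite Cl5. The forecaster expected both bonds to change together in a single displacement. It expected a path of one stage, with no intermediate. The transition state was expected to be central. The forecaster reasoned that the barrier should be raised by a neutral pair moving toward an ion pair. It expected the methoxymethyl group beside N9 to raise the barrier, and it expected the methyl group on C8 to do so too.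

Unless something else is named, an energy here is an electronic energy at B3LYP-D3(BJ)/ma-def2-SVP (with p functions on hydrogen) in a conductor-like polarizable continuum model of acetonitrile, and a barrier is counted from the complex of the two partners; the geometries were optimised in that medium too. The charges are IAO charges and the bond orders are of Wiberg's kind, in the IAO basis.

In the calculation, the atoms to watch are N9, C8 and Cl5: 3% into the stretch of the path in which the bonds change, the electronic energy at B3LYP-D3(BJ)/ma-def2-SVP (with p functions on hydrogen) in a conductor-like polarizable continuum model of acetonitrile stands at 7.7 kcal/mol above the complex of the two partners; N9-C8 is 2.62 Å long (bond order 0.04), C8-Cl5 is 1.95 Å long (0.86).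

Where does the transition state lie? The transition state lies at 43% of the stretch of the path in which the bonds change. On its position, the blind forecast that the transition state would be central holds: the two forming and breaking bonds have made 42% of their change in bond order at the transition state, on average: by that measure (under 40% early, over 60% late) it is central; where it lies on the way, in per cent of the stretch, is another measure.

The height of the transition state comes out as a 24.5 kcal/mol barrier in electronic energy above the complex of the two partners at ωB97M-V/def2-TZVP//B3LYP-D3(BJ)/ma-def2-SVP (with p functions on hydrogen) in a conductor-like polarizable continuum model of acetonitrile. The energies of the path itself give a 17.3 kcal/mol barrier in electronic energy above the complex of the two partners at B3LYP-D3(BJ)/ma-def2-SVP (with p functions on hydrogen) in a conductor-like polarizable continuum model of acetonitrile. The blind forecast of 24.0 kcal/mol for the barrier in electronic energy above the complex of the two partners at B3LYP-D3(BJ)/ma-def2-SVP (with p functions on hydrogen) in a conductor-like polarizable continuum model of acetonitrile came out 6.7 kcal/mol too high.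

And do N9-C8 and C8-Cl5 change together? N9-C8 is half changed at 58% of the stretch of the path in which the bonds change. For the bond to chlorine, C8-Cl5 is half changed at 41% of that stretch. The sequence: the blind forecast that the two bonds would change together along the path has the numbers leaning against it: they put the breaking of C8-Cl5 ahead of the forming of N9-C8, though not by enough on every measure for a firm call.

As for the shape of the path, the forecast that the path would run in one stage holds: along the path the bonds change in one stage.

The same three atoms, N9, C8 and Cl5, appear once more near the close of the stretch: 98% into the stretch of the path in which the bonds change, the electronic energy at B3LYP-D3(BJ)/ma-def2-SVP (with p functions on hydrogen) in a conductor-like polarizable continuum model of acetonitrile stands at 5.9 kcal/mol below the complex of the two partners; N9-C8 is 1.63 Å long (bond order 0.85), C8-Cl5 is 2.93 Å long (0.03).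

At 98% of that stretch the path is not yet at its end: the energy there lies 14.6 kcal/mol above the minimum at the product end of the path. The step has a reaction energy of -20.5 kcal/mol in electronic energy between the minima at the two ends of the path at B3LYP-D3(BJ)/ma-def2-SVP (with p functions on hydrogen) in a conductor-like polarizable continuum model of acetonitrile. On the same geometries the more reliable ωB97M-V/def2-TZVP gives this step a reaction energy of -12.9 kcal/mol.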